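Which bonds have to be made and broken in `COc1cccc(C[S:3][O:5][CH2:2][C:8]#[CH:4])c1>>COc1cccc(C[S@@:3]([CH:4]=[C:8]=[CH2:2])=[O:5])c1`?

The step drawn here, read from left to right, is a [2,3]-sigmatropic rearrangement of a propargylic sulfenate to an allenyl sulfoxide. The bond to make is C4-S3, and the bond to break is C2-O5. On the left stands `[CH:4]#[C:8][CH2:2][O:5][S:3]Cc1cccc(OC)c1`. Its sulfur atom, S3, carries a benzyl group with a methoxy group in the meta position of the ring, and S3 is singly bonded to O5. O5 is bonded to the methylene carbon C2, and C2 to C8, which is joined by a triple bond to C4, the alkyne end with its one hydrogen. On the right stands `[CH2:2]=[C:8]=[CH:4][S@@:3](=[O:5])Cc1cccc(OC)c1`. S3 has three partners here: its benzylic carbon, O5 and C4. O5-S3 rises to a double bond as drawn, and O5 has sulfur as its one partner. C4-C8 is a double bond here where the left side has a triple bond, and C8-C2 rises to a double bond, which gives an allene chain with C8 at its centre. C2 is a methylene end with two hydrogens, and C4 carries one hydrogen beside S3. S3 is drawn as a stereocentre on the right. The five atoms S3, O5, C2, C8 and C4 form the ring of the transition state.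

The geometries come from B3LYP-D3(BJ)/def2-SVP and stay the same at both levels; the comparison is of electronic energies in the gas phase; by reaction energy is meant the difference between the reactant and the product, each at its lowest located minimum. This step's reaction energy is 1.4 kcal/mol at B3LYP-D3(BJ)/def2-SVP and -5.3 kcal/mol at ωB97M-V/def2-TZVP; the shift is -6.7 kcal/mol; the reaction energy's sign turns between the two levels. Within the class, over 89 counted steps, the shift has its median at -7.8 kcal/mol; -9.2 kcal/mol to -6.7 kcal/mol holds eight of ten; this step, one of those counted, lies at the upper end of that span. As to a further step of the class, the estimate of the reaction energy at ωB97M-V/def2-TZVP is the value at B3LYP-D3(BJ)/def2-SVP less 7.8 kcal/mol, allowing 1.4 kcal/mol (how far the span above reaches from its median); what the margin covers is the shift's spread among the counted steps, not the error of either level. This step by the rule: 1.4 kcal/mol less 7.8 kcal/mol comes to -6.4 kcal/mol; the value computed at ωB97M-V/def2-TZVP is -5.3 kcal/mol; 1.1 kcal/mol apart, inside the margin.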